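I begin with the drawing: `n1c2ccccc2n2c1nc([c:6]c2OC[CH:9]=[CH2:1])C(C)C>>n1c2n(c3OC[C@@H:9]([c:6]3c1C(C)C)[CH2:1])c1ccccc1n2`. C6 is the radical carbon, a ring carbon that bears no hydrogen. One neighbour of C6 carries the allyloxy group. The other neighbour carries the isopropyl group. From the oxygen, the chain runs through a methylene carbon to C9, and C9 is double-bonded to the terminal carbon C1.

The drawing shows a five-membered ring closure by an aryl radical onto an allyl group.

Now I list the bonds. C9-C6 forms. C1-C9 becomes a single bond. Nothing breaks as drawn. In the product, C1 is a methylene carbon that carries the radical, and C9 is a ring carbon bonded to C6.

That leaves me with four questions. How far apart are C9 and C6 at the saddle? What has happened to C1-C9 there? How large is the barrier? Where does the step finish?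

I take the double bond in the reactant as my reference. The calculation finds a C1-C9 length of 1.32 Å in the path's first minimum. Now the saddle point. I read a C9-C6 distance of 2.33 Å at the transition state and a C1-C9 distance of 1.34 Å in the transition state. Then I compare the product, which has C9-C6 at 1.53 Å at the product end and a C1-C9 distance of 1.49 Å at the product end.

Geometry is done, and I turn to energy. For what comes next, gas-phase electronic energy is meant, measured from the starting minimum. The source of both energies and geometries is OrbMol v2, which is a neural network potential.

How high is the climb? This step has a 2.5 kcal/mol barrier. Last question: where does it finish? This step carries a -31.3 kcal/mol reaction energy between the two end minima. The path began from one initial conformer. The potential stands in for ωB97M-V in def2-TZVPD.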